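On seeing `c1cccc(c1)[C@H]([C@H]1O[C@H]2[C@H:7](OC(C2)=O)[C@H:9]1[O:6][C:2](C)=[O:3])Cl>>[OH:3][C:2](=[O:6])C.Cl[C@@H]([C@H]1O[C@H]2[C:7](OC(C2)=O)=[CH:9]1)c1ccccc1` the forecaster pictured the acetate carbonyl oxygen O3 reaching over to take H7 from C7 in one cyclic move. Read left to right, the step is a loss of acetic acid from an acetate. The drawn reactant is two fused five-membered rings, one of them a lactone and the other a ring with one oxygen in it. The acetate sits on C9, H7 sits on C7, and C7 also carries the lactone oxygen. C9 and C7 are neighbours. In the reactant O6 joins C2 of the acetate to C9, and O3 is the carbonyl oxygen on C2. Next to C9 the ring carries a side chain: one carbon with a chlorine and a phenyl group.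

The forecaster reasoned that the step would be driven by heterolytic stretching of O6-C9, with partial positive charge on C9. The forecaster judged that two flanking oxygen-bearing carbons and the nearby chlorine-bearing carbon would support that charge poorly. A double bond at a ring fusion carbon should also cost something at the saddle point. Both points should push the barrier up slightly. Pulling the other way, the lactone oxygen on C7 should make H7 somewhat more acidic and should stabilise the enol ester as it forms. The forecaster concluded that the upward push would outweigh this help. For the transition state the forecaster expected carbon-oxygen cleavage to be well advanced, with a well stretched O6-C9. The proton should be about equally shared between C7 and O3, slightly closer to the oxygen.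

Now for the calculation. Both energies and geometries are those of OrbMol v2, a neural network potential. The potential approximates ωB97M-V with def2-TZVPD. A small network taught on like steps at the potential's target DFT level corrected the electronic energies. For everything below, the scale is gas-phase electronic energy, from the path's first minimum. The step faces a 59.0 kcal/mol barrier. The blind guess of 50.0 kcal/mol for the barrier was 9.0 kcal/mol too low. For the overall energy balance, the computation yields a reaction energy that comes to 13.8 kcal/mol between the path's two minima, the products staying together as one complex. The barrier comes from one starting conformer.

Now the geometry, beginning with H7 on C7. The reactant has C7-H7 of length 1.09 Å at the reactant end of the path, and the saddle point has C7-H7 of length 1.43 Å at the saddle. The bond orders are Wiberg's, from GFN2-xTB. At the saddle point, the computation shows a C7-H7 bond order of 0.33 in the transition structure, an O3-H7 bond order of 0.50 and an O6-C9 bond order of 0.34.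

In the drawn products the two acetate oxygens trade places: O3 is singly bonded to C2 and carries the former H7, O6 is doubly bonded to C2, and C9-C7 is a double bond. The transition state shows a C2-O3 bond order of 1.37 at the saddle point, a C2-O6 bond order of 1.50 and a C9-C7 bond order of 1.36.

Now the breaking bond O6-C9. The reactant has O6-C9 measuring 1.43 Å in the path's first minimum, and the transition state has O6-C9 at 1.96 Å in the transition structure. The guess of 2.10 Å for O6-C9 proved 0.14 Å too long.

The forming bond is O3-H7. The product acetic acid has O3-H7 at 0.97 Å at the product end, and the transition state has O3-H7 measuring 1.18 Å at the transition state. The forecast of 1.27 Å for O3-H7 was 0.09 Å too long. Electronic energies hold no zero-point energy, while a hydrogen moves in this step.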